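`CS(=O)(=O)[N:5]=[N+:2]=[N-:4].C[C:3]#[C:6]Br`

Both reactions use the same azide, `CS(=O)(=O)[N:5]=[N+:2]=[N-:4]`, and both alkynes carry a methyl group on C3. The sulfonyl group stays on N5 throughout, and the two bonds that have to form are the same in each case: N5-C3 and N4-C6. The reaction of the bromo member is drawn as `CS(=O)(=O)[N:5]=[N+:2]=[N-:4].C[C:3]#[C:6]Br>>CS(=O)(=O)[n:5]1[n:2][n:4][c:6](Br)[c:3]1C`. Its partner in the comparison is the ethyl member, with the alkyne `C[C:3]#[C:6]CC`. The one difference is the group on C6: a bromine atom in one, an ethyl group in the other. That group sits directly on an atom that gains a new bond, and it stays on that atom in the product.

As somebody choosing between these two alkynes, I want to know three things. What does the swap do to the barrier? What does it do to the two new bonds at the transition state? And where does each reaction end up?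

Start with the barrier. Unless something else is named, an energy here is an electronic energy at ωB97M-V/def2-TZVP on geometries from B3LYP-D3(BJ)/def2-SVP in the gas phase and a barrier is counted from the separated molecules. In the calculation, from the ethyl member to the bromo member the barrier in electronic energy above the separated molecules at ωB97M-V/def2-TZVP//B3LYP-D3(BJ)/def2-SVP in the gas phase goes up by 2.1 kcal/mol, from 19.1 kcal/mol to 21.2 kcal/mol.

Now the transition states, one bond at a time. The bond that touches the changed group is N4-C6, the one made at C6. The bromo member shows N4-C6 measuring 2.14 Å at the transition state of the bromo member, and the ethyl member shows N4-C6 measuring 2.11 Å at the transition state of the ethyl member.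

The other new bond, N5-C3, is made at the carbon that holds the methyl group in both reactions. The bond orders are of Wiberg's kind, in the IAO basis, at B3LYP-D3(BJ)/def2-SVP. The two members are about the same in the N5-C3 distance and the mean share of their change in bond order that the two forming bonds have made, all at the transition state. Within each member, the two distances can be set against each other. N5-C3 at the transition state of the bromo member, 2.29 Å, is longer than N4-C6, 2.14 Å, and N4-C6 at the transition state of the ethyl member, 2.11 Å, is shorter than N5-C3, 2.31 Å. Turning to how far each bond has come, at the transition state of the bromo member, N4-C6 and N5-C3 are about equally far along.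

How evenly do the two bonds change? The synchronicity at the transition state of the bromo member, 0.89, is larger than that at the transition state of the ethyl member, 0.82. And where on the path does the saddle point sit? Here the transition state is early in both members.

The products are the triazoles `Cc1c(Br)nnn1S(C)(=O)=O` and `CCc1nnn(S(C)(=O)=O)c1C`, each with a five-membered ring. For the whole step, the calculation finds that the reaction energy in electronic energy between the separate, relaxed molecules of the two sides at ωB97M-V/def2-TZVP//B3LYP-D3(BJ)/def2-SVP in the gas phase for the bromo member, -68.3 kcal/mol, is lower than that for the ethyl member, -65.3 kcal/mol.

How do the barriers look with the energies taken from the geometry calculation itself? There, the barrier in electronic energy above the separated molecules at B3LYP-D3(BJ)/def2-SVP in the gas phase for the ethyl member, 12.9 kcal/mol, is lower than that for the bromo member, 15.2 kcal/mol.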